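Both paths start from the same two molecules, the azide `Fc1ccc([N:5]=[N+:1]=[N-:3])cc1` and the alkyne `OC[C:7]#[CH:8]`. Both also end in a ring of five atoms, three of them nitrogen and two of them carbon, with the fluorophenyl ring on one nitrogen and the hydroxymethyl group on one carbon. In the azide, N5 carries the fluorophenyl ring, N1 is the central nitrogen and N3 is the terminal one. In the alkyne, C7 carries the hydroxymethyl group and C8 carries a hydrogen. The three nitrogens stay linked in a row and the two alkyne carbons stay linked, and on each path two new bonds form, one from each end of the azide to one alkyne carbon. The fork lies in which carbon meets which nitrogen. On the substituted carbon at terminal nitrogen path, `Fc1ccc([N:5]=[N+:1]=[N-:3])cc1.OC[C:7]#[CH:8]>>OC[c:7]1[n:3][n:1][n:5](-c2ccc(F)cc2)[cH:8]1`, N3-C7 and N5-C8 form, and the product is `OCc1cn(-c2ccc(F)cc2)nn1`. On the substituted carbon at substituted nitrogen path, `Fc1ccc([N:5]=[N+:1]=[N-:3])cc1.OC[C:7]#[CH:8]>>OC[c:7]1[n:5](-c2ccc(F)cc2)[n:1][n:3][cH:8]1`, N5-C7 and N3-C8 form, and the product is `OC[c:7]1[cH:8][n:3][n:1][n:5]1-c1ccc(F)cc1`. In the former product C8 stands between C7 and N5; in the latter C7 and N5 are directly bonded, and the two groups stand on neighbouring ring atoms.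

Three things are open. How far have the new bonds come at each transition state? How high is each barrier? Do the transition states differ in how charge lies on the four atoms that take part in the new bonds? The charges are IAO charges and the bond orders are of Wiberg's kind, in the IAO basis, at B3LYP-D3(BJ)/def2-SVP. Take the substituted carbon at terminal nitrogen path, where the reacting atoms form a ring of five atoms at the transition state. N5-C8 has made 22% of its change in bond order at the transition state of the substituted carbon at terminal nitrogen path, and N3-C7 has made 23% of its change in bond order. Turning to the other path, N5-C7 has made 20% of its change in bond order at the transition state of the substituted carbon at substituted nitrogen path, and N3-C8 has made 25% of its change in bond order.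

With the bonds placed, the energies can enter. The level is ωB97M-V/def2-TZVP//B3LYP-D3(BJ)/def2-SVP in the gas phase, the energies are given in electronic energy and a barrier is counted from the separated molecules, unless something else is named. How high are the two barriers? The barrier in electronic energy above the separated molecules at ωB97M-V/def2-TZVP//B3LYP-D3(BJ)/def2-SVP in the gas phase on the substituted carbon at terminal nitrogen path, 18.6 kcal/mol, and that on the substituted carbon at substituted nitrogen path, 17.7 kcal/mol, are about the same. Expressed as one separation between the paths, the barrier in electronic energy above the separated molecules at ωB97M-V/def2-TZVP//B3LYP-D3(BJ)/def2-SVP in the gas phase of the substituted carbon at substituted nitrogen path and that of the substituted carbon at terminal nitrogen path lie 0.9 kcal/mol apart, which counts as about the same. The substituted carbon at substituted nitrogen path and the substituted carbon at terminal nitrogen path lie too close to name a winner. The two products, isomers of each other, come next. The reaction energy in electronic energy between the separate, relaxed molecules of the two sides at ωB97M-V/def2-TZVP//B3LYP-D3(BJ)/def2-SVP in the gas phase on the substituted carbon at terminal nitrogen path, -73.6 kcal/mol, and that on the substituted carbon at substituted nitrogen path, -73.9 kcal/mol, are about the same.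

What then sets the two transition states apart? Where each stands along its path is one question. The transition state is early in both paths. Within the substituted carbon at terminal nitrogen path, the two new bonds can be set side by side. N3-C7 and N5-C8 are about equally far along at the transition state of the substituted carbon at terminal nitrogen path. Charge is the next question, atom by atom. Start at the nitrogen bearing the fluorophenyl ring: the charge on N5 at the transition state of the substituted carbon at terminal nitrogen path, -0.17 e, and that at the transition state of the substituted carbon at substituted nitrogen path, -0.18 e, are about the same. Then the terminal nitrogen: the charge on N3 at the transition state of the substituted carbon at substituted nitrogen path, -0.14 e, is more positive than that at the transition state of the substituted carbon at terminal nitrogen path, -0.17 e. The alkyne carbons come next, and the calculation places -0.18 e on C8 at the transition state of the substituted carbon at terminal nitrogen path and -0.05 e on C7. Across the fork it places -0.03 e on C7 at the transition state of the substituted carbon at substituted nitrogen path and -0.21 e on C8. One question remains, on the method that supplied the geometries: how do the barriers look there? The barrier in electronic energy above the separated molecules at B3LYP-D3(BJ)/def2-SVP in the gas phase on the substituted carbon at terminal nitrogen path, 12.0 kcal/mol, is higher than that on the substituted carbon at substituted nitrogen path, 10.1 kcal/mol.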